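`C[CH:5](C)[C:1](O)(C[C:3](N)=[O:7])[OH:2]`

Two hydroxyl groups and an isopropyl group sit on C1, and a methylene carbon joins C1 to C3, the carbon of a primary amide: `C[CH:5](C)[C:1](O)(C[C:3](N)=[O:7])[OH:2]>>C[CH:5](C)[C:3](N)(C[C:1](O)=[O:2])[OH:7]`. The class of this step gathers steps that start from one molecule, drawn from two public data sets and recomputed at one level, in each of which, as here, a carbon-carbon bond forms, a hydrogen-oxygen bond forms, a carbon-carbon bond breaks, a hydrogen-oxygen bond breaks, a carbon-oxygen single bond becomes a double bond and a carbon-oxygen double bond becomes a single bond. The sorting looks at the changing bonds and at which of them share an atom, at nothing beyond in the molecule; the members hold up to 10 non-hydrogen atoms. Reactant and product are neutral isomers. In the reactant, C1 bears four groups: the isopropyl group through its methine carbon C5, the hydroxyl oxygen O2 with its hydrogen H2, a second hydroxyl group, and the methylene carbon. C5 carries two methyl groups and one hydrogen. C3 bears the amino group, the doubly bonded oxygen O7 and the methylene carbon. One carbon atom thus separates C1 from C3. Between the two structures, C1-C5 breaks and C5-C3 forms. O2-H2 breaks and O7-H2 forms. C1-O2 rises to a double bond and C3-O7 drops to a single bond. At the saddle point the reacting atoms form a ring of six atoms, in the order C1, O2, H2, O7, C3, C5. New in the product is the bond that joins the isopropyl group to C3: C3 now bears that group, the amino group, the hydroxyl oxygen O7 with the former H2, and the methylene carbon, while C1, with its double bond to O2 and its remaining hydroxyl group, is the carbon of a carboxylic acid. The two barriers told here count from the minimum at the reactant end of the path; in this class one molecule passes through the saddle point; all at B3LYP-D3(BJ)/def2-SVP in the gas phase, the geometries and harmonic frequencies too. A barrier with zero-point energy is the electronic barrier plus the change in the energy that vibrations retain at absolute zero. In electronic energy the barrier is 63.0 kcal/mol, with zero-point energy 60.2 kcal/mol: this step's correction comes to -2.8 kcal/mol. Among 162 steps of this class the correction runs from -4.6 kcal/mol to -2.2 kcal/mol in four cases of five, with -3.3 kcal/mol as its median; the step told here lies inside that range. An estimate for a further step of the class: its electronic barrier with 3.3 kcal/mol taken off, give or take 1.3 kcal/mol; at least four counted steps in five bear that out. Tried on this step: 63.0 kcal/mol with 3.3 kcal/mol taken off comes to 59.7 kcal/mol; the calculation gives 60.2 kcal/mol: 0.5 kcal/mol off, inside the margin. This step's electronic barrier is better taken from ωB97M-V/def2-TZVP, which on the same geometries gives 70.8 kcal/mol.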